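Let us start with what the forecaster could see: the structures, the bonds that change, the level and the medium. It could see no number of the calculation, and so we keep every number off the board for now. We write the step up as drawn: `C/C(c1ccncc1)=[C:5]1\[CH2:7][C:8](=O)[O:4]1>>CC(c1ccncc1)=[C:5]=[O:4].O=[C:8]=[CH2:7]`.

The step drawn here, read from left to right, is a [2+2] cycloreversion of a 4-alkylidene beta-lactone to two ketenes.

Let us read the left-hand side together. The ring has four atoms: C5, C7, C8 and O4. C8 is the carbonyl carbon of the lactone, and C7 is a methylene group between C8 and C5. C5 carries an exocyclic double bond to a carbon that bears a methyl group and a pyridyl ring. On the right-hand side that double bond is still there, now as part of a ketene. Two bonds break, C7-C5 and C8-O4, and the ring falls open across its middle. C7-C8 rises to a double bond in the parent ketene. O4-C5 rises to a double bond in the substituted ketene.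

Now the forecaster's line of thought, as far as it goes. The forecaster reasoned that both new ketenes would be high in energy. It reasoned that opening the ring would release less than the two lost single bonds would cost. The methyl group and the pyridyl ring should help the forming ketene a little through conjugation and polarization. The pyridyl ring could also accept electron density from that fragment. The forecaster concluded that the barrier should sit somewhat below that of the unsubstituted parent.

On the geometry, the forecaster reasoned that C8-O4 would be the more polar and the weaker bond. That bond should be further along in breaking at the transition state. C7-C5 should trail a little and should still be clearly stretched beyond a normal single bond. The forecaster judged the step to be substantially endothermic. Both ring bonds should be largely dissolved while the ketene bonds contract, so the forecaster expected a late transition state.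

With that on the left of the board, we turn to the calculation, and we take the carbon-carbon bond of the ring to begin with. The optimised ring has a C7-C5 distance of 1.51 Å at the reactant end of the path. The saddle point has a C7-C5 distance of 1.65 Å at the transition state. The forecast of 2.15 Å for C7-C5 came out 0.50 Å too long.

Now the carbon-oxygen bond of the ring. The optimised ring has a C8-O4 distance of 1.40 Å at the reactant end of the path. The saddle point has a C8-O4 distance of 2.42 Å at the transition state. The forecast of 1.98 Å for C8-O4 came out 0.44 Å too short.

How high is the climb to that saddle point? Energies are given in electronic energy at ωB97M-V/def2-TZVP//B3LYP-D3(BJ)/def2-SVP in the gas phase, unless something else is named, and a barrier is counted from the minimum at the reactant end of the path. With the saddle point and the minima on both sides kept as optimised at B3LYP-D3(BJ)/def2-SVP, the barrier in electronic energy above the minimum at the reactant end of the path in the gas phase comes to 46.5 kcal/mol at B3LYP-D3(BJ)/def2-SVP, 47.5 kcal/mol at M06-2X/6-311+G(d,p), 50.7 kcal/mol at PBE0-D3(BJ)/def2-SVP, 53.1 kcal/mol at ωB97X-D/def2-SVP and 48.8 kcal/mol at ωB97M-V/def2-TZVP. The blind forecast of 46.0 kcal/mol for the barrier in electronic energy above the minimum at the reactant end of the path at ωB97M-V/def2-TZVP//B3LYP-D3(BJ)/def2-SVP in the gas phase came out 2.8 kcal/mol too low.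

What about the two ends of the path? For the whole step the calculation has a reaction energy of 24.1 kcal/mol in electronic energy between the minima at the two ends of the path at ωB97M-V/def2-TZVP//B3LYP-D3(BJ)/def2-SVP in the gas phase.

What does a continuum medium do to the climb? Going from the gas phase to a conductor-like polarizable continuum model of toluene at B3LYP-D3(BJ)/def2-SVP, in electronic energy, lowers the barrier, counted from the reactant at its lowest located minimum, by 3.5 kcal/mol. Going from the gas phase to a conductor-like polarizable continuum model of acetonitrile at B3LYP-D3(BJ)/def2-SVP, in electronic energy, lowers the barrier, counted from the reactant at its lowest located minimum, by 7.0 kcal/mol.

Let us look at the electrons next. Charges are IAO charges and bond orders are Wiberg bond orders in the IAO basis, at B3LYP-D3(BJ)/def2-SVP. On O4 we start with -0.33 e on O4 at the reactant end of the path, and then comes -0.53 e on O4 at the transition state. For C5 the pair is 0.19 e on C5 at the reactant end of the path and 0.28 e on C5 at the transition state.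

How far has each bond come at the saddle point? The bond order of C8-O4 at the transition state, 0.13, is smaller than that of C7-C5, 0.74. The two ring bonds that become ketene bonds stand at a bond order of 1.20 for C7-C8 at the transition state and a bond order of 1.46 for O4-C5. Along the reaction coordinate, the path runs in one stage. Along the path C8-O4 changes before C7-C5. C7-C5 has made 27% of its change in bond order at the transition state. C8-O4 has made 87% of its change in bond order. The two breaking bonds have made 57% of their change in bond order on average.

As for the place of the saddle point on the path, the blind forecast that the transition state would be late does not hold: the transition state is central.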